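A: The forecaster's first thought on seeing the structures concerned one ring carbon in this reaction: `c1(c(-c2cnc(Cl)cc2)c(C)nn[c:3]1[Cl:5])-c1c(cc(cc1F)OC)F.C[S-:7]>>Clc1ccc(-c2c([c:3](nnc2C)[S:7]C)-c2c(cc(OC)cc2F)F)cn1.[Cl-:5]`

The change drawn is an attack by an anionic nucleophile at an aromatic carbon that carries a halogen.

B: Which carbon, and what made it stand out?

A: The forecaster reasoned that C3 should be the target because the adjacent nitrogen pair would lower the ring's acceptor orbital.

B: Where would the incoming charge go?

A: It reasoned that the charge would be stabilised on nitrogen. The forecaster thought the difluoroaryl and chloropyridyl groups would add further inductive stabilisation.

B: Would a soft sulfur anion be enough for that ring?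

A: The forecaster judged a thiolate a less aggressive nucleophile than an alkoxide in the gas phase, but it reasoned that the activated ring would compensate.

B: And the attraction between the two partners in the gas phase?

A: The forecaster expected charge-dipole attraction to stabilise the pair before the attack, and it reasoned that this well would be partly paid back at the transition state.

B: What would the two changing bonds look like at the saddle point?

A: The forecaster expected C3-S7 to be clearly longer there than in the product. It expected C3-Cl5 to be stretched only moderately because the loss of chloride should be strongly exothermic and the ring should absorb much of the charge.

B: Let us turn to the calculation. How large is the barrier?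

A: Geometries and energies rest on OrbMol v2 (a neural network potential). Gas-phase electronic energy is meant, counted from the complex of the two partners. The step has a barrier that comes to 3.2 kcal/mol. The blind guess of 10.0 kcal/mol for the barrier was 6.8 kcal/mol too high. The barrier counts from a single conformer and arrangement of the partners, and a lower one may exist.

B: And the balance between the two sides of the reaction?

A: The same step carries a reaction energy that comes to -30.6 kcal/mol between the two end minima, the products lying together as one complex.

B: What does the new bond look like at the transition state?

A: GFN2-xTB provided charges and Wiberg bond orders. The product has C3-S7 of length 1.78 Å at the end of the path. The saddle point shows a bond order of 0.36 for C3-S7 in the transition structure, beside C3-S7 measuring 2.43 Å at the saddle point. The guess of 2.25 Å for C3-S7 came out 0.18 Å too short.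

B: And the bond to chlorine?

A: The reactant has C3-Cl5 of length 1.73 Å at the reactant end of the path. The saddle point shows a bond order of 0.92 for C3-Cl5 at the saddle, beside C3-Cl5 of length 1.78 Å in the transition structure. The forecast of 1.97 Å for C3-Cl5 turned out 0.19 Å too long. The potential imitates ωB97M-V in def2-TZVPD. The energy of the saddle point was lowered by three tenths of a kcal/mol, a shift fitted to DFT on steps of this kind.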